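Which groups sit on the reacting atoms in `[N-:8]=[N+:4]=[O:1].Fc1ccc([C:2]#[CH:7])cc1>>Fc1ccc(-[c:2]2[o:1][n:4][n:8][cH:7]2)cc1`? In `Fc1ccc([C:2]#[CH:7])cc1`, C2 of the triple bond carries the para-fluorophenyl group and C7 carries one hydrogen atom. In `[N-:8]=[N+:4]=[O:1]`, three atoms form an open chain with no further group: O1 stands at one end, N4 stands in the centre with the formal positive charge, and N8 stands at the other end with the formal negative charge.

The step drawn here, read from left to right, is a 1,3-dipolar cycloaddition of nitrous oxide to an alkyne.

Which atoms join? Two bonds form. O1-C2 joins the oxygen end of the chain to the carbon that bears the fluorophenyl group, and N8-C7 joins the nitrogen end to the carbon that bears hydrogen.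

What is new in `Fc1ccc(-[c:2]2[cH:7][n:8][n:4][o:1]2)cc1`? It holds a five-membered ring of O1, N4, N8, C7 and C2, with no formal charge on any atom. O1-N4 and N4-N8, drawn double in nitrous oxide, and C2-C7, drawn triple in the alkyne, are now bonds of this ring.

Electronic energies in the gas phase, barriers from the separated molecules; both levels on geometries from B3LYP-D3(BJ)/def2-SVP.

At M06-2X/def2-TZVP this step's barrier is 32.0 kcal/mol, at ωB97M-V/def2-TZVP 29.0 kcal/mol: a move by -3.0 kcal/mol. The median move among 119 steps of its class computed alike is -3.2 kcal/mol; between -3.5 kcal/mol and -3.0 kcal/mol fall eight of ten moves: this step lies at the upper edge of that span. For a next step computed alike expect the barrier at ωB97M-V/def2-TZVP within 0.3 kcal/mol of its barrier at M06-2X/def2-TZVP plus the class's median: the sum lay that near in eight of ten or more of the steps counted. Before anything is added, this step's two barriers stand 3.0 kcal/mol apart; once the median is added the distance is 0.2 kcal/mol (the sum: 28.8 kcal/mol): within the allowance. The 119 steps counted include this step.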